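What happens, bond by bond, when this diazo compound meets this alkyne?

Let us begin at the reactant end of the path, where every bond stands as drawn in the two reactants, `CC(=O)[CH:6]=[N+:8]=[N-:1]` and `c1ccc(C[C:2]#[CH:9])nc1`. In the diazo compound, C6 carries a hydrogen and the acetyl group and is double-bonded to N8, which bears the formal positive charge. N8 is in turn double-bonded to the terminal nitrogen, N1, which bears the formal negative charge. In the alkyne, C2 and C9 share a triple bond: C9 is the terminal carbon with its hydrogen, and C2 carries a methylene group that links it to the pyridine ring.

The whole step as drawn reads `CC(=O)[CH:6]=[N+:8]=[N-:1].c1ccc(C[C:2]#[CH:9])nc1>>CC(=O)[C@H:6]1[N:8]=[N:1][CH:9]=[C:2]1Cc1ccccn1`. The step drawn here, read from left to right, is a 1,3-dipolar cycloaddition of a diazo compound to an alkyne.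

Reading the labels across the arrow, two bonds form: C6-C2 and N1-C9. C6 and N1 are the two ends of the diazo unit, and C2 and C9 are the two alkyne carbons, so a ring closes. The drawn product holds a five-membered ring with two nitrogens in it. On the way, C6-N8 drops to a single bond, and C2-C9 ends up drawn as a double bond.

Now for the path itself, with two conventions to fix. Bond orders are Wiberg bond orders in the IAO basis and charges are IAO charges. Also, what follows is electronic energy at B3LYP-D3(BJ)/def2-SVP in the gas phase, with each barrier counted from the complex of the two partners, wherever nothing else is named. The path has a single stage.

Where does the transition state lie? 34% of the stretch of the path in which the bonds change lies before the transition state. Look at C6-C2 and N1-C9 at that place: once 34% of the stretch of the path in which the bonds change lies behind, the electronic energy at B3LYP-D3(BJ)/def2-SVP in the gas phase has come to 22.6 kcal/mol above the complex of the two partners; C6-C2 measures 2.23 Å (bond order 0.30), N1-C9 measures 2.21 Å (0.32). The reacting atoms there form a ring of five atoms, and the carbonyl group on C6 is s-trans, with its oxygen on the side of its bond to C6 away from the double bond C6-N8.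

Is this transition state early or late? Early or late is judged here by the bond orders: on average the two forming bonds have come 29% of their way at the transition state (early under 40%, late over 60%), which makes it early; the place on the way, in per cent of the stretch, is a second measure.

How high does it stand? The step carries a 22.6 kcal/mol barrier in electronic energy above the complex of the two partners at B3LYP-D3(BJ)/def2-SVP in the gas phase, and beside it stands a 24.2 kcal/mol barrier in electronic energy above the complex of the two partners at ωB97M-V/def2-TZVP//B3LYP-D3(BJ)/def2-SVP in the gas phase.

Now look again at C6-C2 and N1-C9: once 97% of the stretch of the path in which the bonds change lies behind, the electronic energy at B3LYP-D3(BJ)/def2-SVP in the gas phase has come to 31.1 kcal/mol below the complex of the two partners; C6-C2 measures 1.54 Å (bond order 0.97), N1-C9 measures 1.56 Å (1.03).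

The path goes on beyond the point at 97% of that stretch: the energy there is still 9.1 kcal/mol above the minimum at the product end of the path. For the whole step the calculation gives a reaction energy that comes to -40.2 kcal/mol in electronic energy between the minima at the two ends of the path at B3LYP-D3(BJ)/def2-SVP in the gas phase.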